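`C[N:7](N)[CH3:9].N/[CH:2]=[CH:4]\N`

Each of the two alkene carbons, C2 and C4, carries an amino group, and a double bond joins them. N7 bears an amino group, a methyl group that stays in place, and the methyl group C9. The step as drawn is `C[N:7](N)[CH3:9].N/[CH:2]=[CH:4]\N>>C[N:7](N)[C@@H:4](N)[C@@H:2](N)[CH3:9]`. C9 leaves N7 and ends on C2, while N7 ends on C4. The amino groups on C2, C4 and N7 all stay where they are. C9-C2 forms, N7-C4 forms, C9-N7 breaks and C4-C2 drops to a single bond. At the transition state the reacting atoms form a ring of four atoms.

From these structures the forecaster reasoned that a tight passage through all four atoms at once would be costly. The forecaster reasoned that the amino groups would make the alkene nucleophilic. It expected the alkene to attack C9 from the back side and to displace N7. The forecaster pictured N7 and C4 collapsing onto each other in a separate downhill stage. The forecaster concluded that C9-N7 would change before N7-C4 and that the path would run in two stages. It reasoned that a neutral alkene displacing a nitrogen anion would set the height of the barrier. It judged that the transition state would be central.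

Two conventions come in here. Unless something else is named, an energy here is an electronic energy at B3LYP-D3(BJ)/def2-SVP in the gas phase, and a barrier is counted from the complex of the two partners. The bond orders are of Wiberg's kind, in the IAO basis.

Now the path itself. Start with C9, N7 and C4: at 25% of the stretch of the path in which the bonds change the electronic energy at B3LYP-D3(BJ)/def2-SVP in the gas phase is 61.7 kcal/mol above the complex of the two partners, with C9-C2 at 2.59 Å (bond order 0.03), N7-C4 at 1.80 Å (0.42), C9-N7 at 1.57 Å (0.93).

Where does the transition state lie? The transition state lies at 57% of the stretch of the path in which the bonds change. The blind forecast that the transition state would be central holds: the three forming and breaking bonds have made 59% of their change in bond order at the transition state, on average: by that measure (under 40% early, over 60% late) it is central; where it lies on the way, in per cent of the stretch, is another measure.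

How high is the barrier? The calculation gives a barrier in electronic energy above the complex of the two partners at ωB97M-V/def2-TZVP//B3LYP-D3(BJ)/def2-SVP in the gas phase that comes to 90.7 kcal/mol. Beside it stands a barrier in electronic energy above the complex of the two partners at B3LYP-D3(BJ)/def2-SVP in the gas phase that comes to 88.6 kcal/mol. The blind forecast of 58.0 kcal/mol for the barrier in electronic energy above the complex of the two partners at B3LYP-D3(BJ)/def2-SVP in the gas phase was 30.6 kcal/mol too low.

Do the bonds change together or one after the other? Along the path N7-C4 changes before C9-C2. N7-C4 reaches half of its change at 29% of the stretch of the path in which the bonds change, and C9-N7 reaches half of its change at 57% of that stretch. As to the sequence of C9-N7 and N7-C4, the blind forecast that C9-N7 would change before N7-C4 along the path does not hold: along the path C9-N7 lags behind N7-C4. The forecast that the path would run in two stages does not hold: along the path the bonds change in one stage.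

Turn now to C9, C2 and N7 on the other side of the transition state: at 74% of the stretch of the path in which the bonds change the electronic energy at B3LYP-D3(BJ)/def2-SVP in the gas phase is 82.4 kcal/mol above the complex of the two partners, with C9-C2 at 2.26 Å (bond order 0.67), N7-C4 at 1.50 Å (0.89), C9-N7 at 2.11 Å (0.25).

The point at 74% of that stretch is not the path's end: its energy stands 95.4 kcal/mol above the minimum at the product end of the path. The step has a -13.0 kcal/mol reaction energy in electronic energy between the minima at the two ends of the path at B3LYP-D3(BJ)/def2-SVP in the gas phase.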